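`FC(F)(F)[C:4]1=[CH:7]CCC1.C[C:9](=[O:8])[O:1][OH:5]>>FC(F)(F)[C@:4]12CCC[C@H:7]1[O:5]2.C[C:9]([OH:8])=[O:1]`

`Br[C:4]1=[CH:7]CCC1.C[C:9](=[O:8])[O:1][OH:5]>>Br[C@@:4]12CCC[C@@H:7]1[O:5]2.C[C:9]([OH:8])=[O:1]`

The two reactions shown share their class: either one, taken from left to right as drawn, is an epoxidation of an alkene by a peracid (the Prilezhaev reaction).

The single change between the two reactions is the group on C4: a trifluoromethyl group in the trifluoromethyl member, a bromo group in the bromo member. On the left-hand side of each reaction stand two molecules: a cyclopentene that bears this group on one carbon of its ring double bond, and peracetic acid. On the right-hand side stand an epoxide, in which a three-membered ring containing one oxygen atom is fused to the five-membered carbon ring, and acetic acid. The bond changes are the same in both members. C4-O5 forms and C7-O5 forms, so O5 bridges C4 and C7 on the right-hand side. H5-O8 forms as well, while O5-H5 breaks and O5-O1 breaks. C4-C7 drops to a single bond, C9-O8 drops to a single bond, and O1-C9 rises to a double bond. On the left-hand side the changed group stands directly on C4, an atom whose bonds change, and C7 lies next to it across the double bond. On the right-hand side it stands on C4 again, a carbon of the epoxide ring bonded to O5, with C7 next to it in that ring.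

Right-hand side less left-hand side, taken between the separate, relaxed molecules of the two sides: that is either member's reaction energy; the same structures, those optimised at B3LYP-D3(BJ)/def2-SVP, are used at both levels; lower means further towards the negative; at 1.0 kcal/mol or less apart, two reaction energies are too close to call; gas phase and electronic energy are common to the four reaction energies. The trifluoromethyl member has a reaction energy of -50.6 kcal/mol at B3LYP-D3(BJ)/def2-SVP, the bromo member one of -50.9 kcal/mol: a difference of 0.3 kcal/mol, too close to call. At B3LYP-D3(BJ)/def2-TZVP the trifluoromethyl member shows a reaction energy of -46.9 kcal/mol, the bromo member one of -48.1 kcal/mol; the difference comes to 1.2 kcal/mol, and the lower value belongs to the bromo member. The difference, the bromo member's reaction energy less the trifluoromethyl member's, is itself a reaction energy: that of a formal exchange, the bromo member's reaction run forwards and the trifluoromethyl member's run backwards. Between B3LYP-D3(BJ)/def2-SVP and B3LYP-D3(BJ)/def2-TZVP the shifts in reaction energy are +3.7 kcal/mol for the trifluoromethyl member, +2.8 kcal/mol for the bromo member: the difference goes from -0.3 kcal/mol to -1.2 kcal/mol, a change of 0.9 kcal/mol. The count for this class covers 756 pairs built from 492 reactions: 0.2 kcal/mol is the median size of a difference's change, 2.8 kcal/mol that of a reaction energy's shift; in eight pairs out of ten the change is 0.5 kcal/mol or less; of 418 pairs with a lower member at B3LYP-D3(BJ)/def2-SVP, that member is still the lower at B3LYP-D3(BJ)/def2-TZVP in 401, the other one in none, and the call is too close in 17; this pair was itself counted for the class. If a pair is a new one of this class, carry the difference at B3LYP-D3(BJ)/def2-SVP over unchanged; eight times out of ten the difference at B3LYP-D3(BJ)/def2-TZVP lies within 0.5 kcal/mol of that; the lower member stays the lower in 401 of 418 pairs that can be ranked; single reaction energies are shifted at least twice as much, 2.8 kcal/mol against 0.2 kcal/mol in the median; agreement between the two settings is counted; the accuracy of either level is a separate matter. In this pair the difference changes by 0.9 kcal/mol, outside the rule's 0.5 kcal/mol; the call is too close at B3LYP-D3(BJ)/def2-SVP; at B3LYP-D3(BJ)/def2-TZVP the lower reaction energy belongs to the bromo member.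

How often such an estimate holds was counted on some computed cases of the class; for further cases it may hold less often.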